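Look first at what the drawing puts on the two ends of this open chain, and you find two methyl groups at one end and, at the other, a methyl group beside an amino group: `C[C:8](C)=[CH:5]/[N:2]=[C:6](\C)N>>C[C:8]1(C)[CH:5]=[N:2][C:6]1(C)N`. The steps classed with this one are steps that start from one molecule, taken from a public data set and computed anew; they share one pattern of bonds with it: a carbon-carbon bond forms, a carbon-nitrogen single bond becomes a double bond, a carbon-carbon double bond becomes a single bond and a carbon-nitrogen double bond becomes a single bond. The sorting looks at the changing bonds and at which of them share an atom, at nothing beyond in the molecule; the members hold up to 10 non-hydrogen atoms. Which atoms are those two ends? The end with the two methyl groups is C8, and the end with the amino group is C6. And what lies between them? You meet C5, a carbon with one hydrogen, and then N2, the chain nitrogen. Follow the drawn bonds and you see C8 doubly bonded to C5, C5 singly bonded to N2, and N2 doubly bonded to C6. What has to change here? C6 and C8 have no bond between them in the reactant, and C6-C8 forms. C8-C5 drops to a single bond, C5-N2 rises to a double bond, and C6-N2 drops to a single bond. At the saddle point the reacting atoms form a ring of four atoms. In the product you find a new four-membered ring, and C8 and C6 each now bear four bonds to non-hydrogen atoms. The geometries come from B3LYP-D3(BJ)/def2-SVP; the barriers, electronic energies in the gas phase, count from the minimum at the reactant end of the path. Between B3LYP-D3(BJ)/def2-SVP and ωB97M-V/def2-TZVP this step's barrier moves by -1.1 kcal/mol: from 44.4 kcal/mol to 43.3 kcal/mol. That move has a median of -0.8 kcal/mol in its class (289 steps computed alike) and runs from -3.4 kcal/mol to +0.7 kcal/mol in eight of ten: this step lies inside that span. The class moves by -0.8 kcal/mol in the median, by less than its allowance; on a single step the median may help or not; for a next step of this class computed alike, add the class's median to its barrier at B3LYP-D3(BJ)/def2-SVP and allow 2.6 kcal/mol either way for the barrier at ωB97M-V/def2-TZVP: of the steps counted, eight of ten or more bear that out. Left as it stands, this step's 44.4 kcal/mol at B3LYP-D3(BJ)/def2-SVP lies 1.1 kcal/mol from its barrier at ωB97M-V/def2-TZVP; the sum with the median, 43.6 kcal/mol, is 0.3 kcal/mol off, within the allowance. This step belongs to the 289 steps counted.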